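`C/[N+:2]([CH2-:5])=[CH:8]/[C:1](C)=O.c1cc([C:3]#[CH:9])co1`

Two bonds have to be made, C8-C3 and C5-C9, and none is drawn as breaking, in the reaction `C/[N+:2]([CH2-:5])=[CH:8]/[C:1](C)=O.c1cc([C:3]#[CH:9])co1>>C[N:2]1[CH2:5][CH:9]=[C:3](c2ccoc2)[C@H:8]1[C:1](C)=O`. The step drawn here, read from left to right, is a 1,3-dipolar cycloaddition of an azomethine ylide to an alkyne.

The ylide `C/[N+:2]([CH2-:5])=[CH:8]/[C:1](C)=O` is drawn with a plus sign on N2 and a minus sign on C5, which is a methylene end. N2 also bears a methyl group, and its double bond goes to C8. C8 carries one hydrogen and the acetyl group, whose carbonyl carbon is C1. The alkyne `c1cc([C:3]#[CH:9])co1` has two distinct ends: C9 carries a hydrogen, and C3 bears the furan ring. The drawing joins the methylene end C5 to the hydrogen-bearing carbon C9, and C8 to C3, the carbon with the furan ring. The C3-C9 triple bond of the alkyne is drawn as a double bond in the product, and the N2-C8 double bond of the ylide as a single bond. The product holds a five-membered ring with one nitrogen atom.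

Two things remain open from the drawing: where on the way the transition state lies, and whether the two new bonds change together or one after the other. Throughout, the level is B3LYP-D3(BJ)/def2-SVP in the gas phase, the energies are given in electronic energy and a barrier is counted from the complex of the two partners, unless something else is named, and bond orders are Wiberg bond orders in the IAO basis.

For the atom pairs C8 with C3 and C5 with C9, the point at 1% of the stretch of the path in which the bonds change has an electronic energy at B3LYP-D3(BJ)/def2-SVP in the gas phase of 6.6 kcal/mol above the complex of the two partners, with 2.98 Å for C8-C3 (bond order 0.03), 2.65 Å for C5-C9 (0.07). Where does the transition state lie? The transition state is reached at 26% of the stretch of the path in which the bonds change. The climb to it comes out as a 10.7 kcal/mol barrier at B3LYP-D3(BJ)/def2-SVP in the gas phase, in electronic energy, above the complex of the two partners. Beside it stands a 13.9 kcal/mol barrier at ωB97M-V/def2-TZVP//B3LYP-D3(BJ)/def2-SVP in the gas phase, in electronic energy, above the complex of the two partners. Its shape is s-cis, with the oxygen of the non-reacting carbonyl group on C8 on the same side of that group's bond to C8 as the double bond C8-N2.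

How far have the bond changes come at the transition state? Judged by how far the bond changes have come at the transition state, 23% on average (under 40% early, over 60% late), the transition state is early; the per cent of the stretch says where it lies on the way, which is another measure. Which of the two new bonds has come further there? C5-C9 is further along than C8-C3 at the transition state. Do C8-C3 and C5-C9 change together or one after the other? Along the path C8-C3 lags behind C5-C9. The path runs in one stage.

Back at the atoms C5, C9, C8 and C3, the point at 49% of the stretch of the path in which the bonds change has an electronic energy at B3LYP-D3(BJ)/def2-SVP in the gas phase of 0.6 kcal/mol above the complex of the two partners, with 2.60 Å for C8-C3 (bond order 0.29), 1.74 Å for C5-C9 (0.79). From the point at 49% of that stretch the energy has 53.5 kcal/mol yet to fall to the minimum at the product end of the path. The whole step has a reaction energy of -52.9 kcal/mol at B3LYP-D3(BJ)/def2-SVP in the gas phase, in electronic energy, between the minima at the two ends of the path.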